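Read as drawn, the reaction `CS[c:8]1o[cH:9][cH:5][cH:6]1.CC(=O)OC[CH:2]=[O:7]>>CS[C@@:8]12O[C@@H:9]([CH:5]=[CH:6]1)[O:7][C@@H:2]2COC(C)=O` has a methylthio group on C8 of the furan `CS[c:8]1[cH:6][cH:5][cH:9]o1` and an acetoxymethyl group on C2 of the aldehyde `CC(=O)OC[CH:2]=[O:7]`. C9 carries a hydrogen, and O7 is the aldehyde oxygen. C8-C2 and C9-O7 form; C2-O7 drops to a single bond and C6-C5 rises to a double bond. In the other member the furan stays and the aldehyde is `[O:7]=[CH:2]C(F)F`, with a difluoromethyl group in the same place. The one change sits on C2, an atom that gains a bond, and the transition state of each member is exo, with the reacting atoms in a ring of six atoms.

From these structures the forecaster expected the difluoromethyl aldehyde to be the better dienophile. It reasoned that the two fluorines next to C2 would pull strongly at short range and make that carbon markedly more positive. The forecaster thought that the acetoxymethyl group would withdraw more softly through an oxygen that it mistakenly placed one bond further out, though that oxygen is the same number of bonds from C2 as the fluorines. It also thought that this larger, more flexible group would be harder to organize in the transition state. The difluoromethyl member should reach its transition state at a lower electronic energy above the separated molecules. The forecaster reasoned that the gap between the two barriers would stay limited with both groups saturated and unconjugated.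

The setting, unless another is named: electronic energy, ωB97M-V/def2-TZVP//B3LYP-D3(BJ)/def2-SVP, the gas phase, with a barrier measured from the separated molecules. On the direction of the change, the blind forecast that the difluoromethyl member would have the lower barrier holds: the barrier in electronic energy above the separated molecules at ωB97M-V/def2-TZVP//B3LYP-D3(BJ)/def2-SVP in the gas phase for the acetoxymethyl member, 24.9 kcal/mol, is higher than that for the difluoromethyl member, 21.2 kcal/mol. Turning to its size, the blind forecast of 2.5 kcal/mol for the gap by which the difluoromethyl member would lie below the other, both barriers taken in electronic energy above the separated molecules at ωB97M-V/def2-TZVP//B3LYP-D3(BJ)/def2-SVP in the gas phase, came out 1.2 kcal/mol too small, which counts as a hit. In the calculation, the barrier in electronic energy above the separated molecules at ωB97M-V/def2-TZVP//B3LYP-D3(BJ)/def2-SVP in the gas phase of the acetoxymethyl member lies 3.7 kcal/mol above that of the difluoromethyl member.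

What do the two transition states look like? The bond to ask about is C8-C2, at the atom that carries the changed group, and then C9-O7, which closes on the aldehyde oxygen. The bond orders are of Wiberg's kind, in the IAO basis, at B3LYP-D3(BJ)/def2-SVP. Set side by side, the two members are about the same in the mean share of their change in bond order that the two forming bonds have made, the share of its change in bond order that C8-C2 has made, the share of its change in bond order that C9-O7 has made and the synchronicity, all at the transition state. Along the path, the transition state is central in both members.

What remains is where the step ends, in `CS[C@@]12C=C[C@@H](O[C@@H]1COC(C)=O)O2` for the acetoxymethyl member and `CS[C@@]12C=C[C@@H](O[C@@H]1C(F)F)O2` for the difluoromethyl member. For these two products, the reaction energy in electronic energy between the separate, relaxed molecules of the two sides at ωB97M-V/def2-TZVP//B3LYP-D3(BJ)/def2-SVP in the gas phase for the difluoromethyl member, -5.6 kcal/mol, is lower than that for the acetoxymethyl member, -1.8 kcal/mol. Last of all, the barrier in electronic energy above the separated molecules at B3LYP-D3(BJ)/def2-SVP in the gas phase for the acetoxymethyl member, 22.2 kcal/mol, is higher than that for the difluoromethyl member, 18.3 kcal/mol.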